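The forecaster could see the two drawn molecules, the product, and the list of bonds that change. It could see no energy, no length and no optimised geometry. The step is `C[NH:7]O.[O:2]=[N:9][NH2:1]>>C[N:7](O)[N:9]([OH:2])[NH2:1]`, and partner A is `C[NH:7]O`, which bears N7 and H7, and partner B is `[NH2:1][N:9]=[O:2]`, which bears N1, O2 and N9.

What do the drawings alone say? N7 carries a methyl group, a hydroxyl group and H7. N9 is doubly bonded to O2 and singly bonded to the amino nitrogen N1. In the product N7-N9 is a new bond, H7-O2 is a new bond, and N7-H7 is lost. N7, H7, O2 and N9 make a ring of four atoms at the transition state, and N1 lies outside it.

How high did the forecaster put the barrier? The forecaster reasoned that a hydrogen moving along a bent path inside a four-atom ring should cost much energy while the bond between the two nitrogens is made. It thought that the lone pair on N7 would be a good donor. The forecaster argued that the amino group on N9 should feed electrons into the nitroso unit, so that the attack would be slowed.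

Where did it put the hydrogen? The forecaster pictured H7 roughly midway between N7 and O2, and it guessed the old bond to N7 to be the slightly shorter of the two contacts.

What look did it give the transition state? The forecaster assumed a reaction energy near zero and thought that making and breaking would go along with each other, so it expected a saddle point in the middle of the path.

Now the calculation, beginning with the geometry. In partner A the bond to hydrogen starts from an N7-H7 distance of 1.03 Å at the reactant end of the path. The optimised saddle point has an N7-H7 distance of 1.33 Å at the transition state. For this bond, the forecast of 1.25 Å for N7-H7 was 0.08 Å too short, which counts as a hit.

The other side of the hydrogen comes next. At the saddle point the calculation finds an H7-O2 distance of 1.18 Å, and the path ends with an H7-O2 distance of 0.97 Å at the product end of the path. The blind forecast of 1.30 Å for H7-O2 at the transition state was 0.12 Å too long, which counts as a hit. But the guess that N7-H7 would be the shorter of the two contacts does not hold: H7 lies closer to O2 at the saddle point.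

How far have the bonds come? A convention is needed here: bond orders are Wiberg bond orders in the IAO basis and charges are IAO charges, at B3LYP-D3(BJ)/def2-SVP. By that count, N7-N9 stands at 46% of its change in bond order at the transition state, H7-O2 stands at 50% of its change in bond order and N7-H7 stands at 51% of its change in bond order. The three forming and breaking bonds have made 49% of their change in bond order on average. As to where the saddle point lies on the path, the blind forecast that the transition state would be central holds: this is a central transition state.

What does the climb cost? The convention for energies: unless something else is named, an energy here is an electronic energy at ωB97M-V/def2-TZVP on geometries from B3LYP-D3(BJ)/def2-SVP in the gas phase, and a barrier is counted from the separated molecules. On the geometry's own level the calculation yields a barrier of 40.4 kcal/mol in electronic energy above the separated molecules at B3LYP-D3(BJ)/def2-SVP in the gas phase. Split into its parts, the 51.4 kcal/mol of electronic energy to distort partner A, the 13.2 kcal/mol of electronic energy to distort partner B and the electronic interaction energy of -24.2 kcal/mol between them add up to the barrier of 40.4 kcal/mol in electronic energy above the separated molecules at B3LYP-D3(BJ)/def2-SVP in the gas phase. The energy refined on the same geometries comes out as a barrier of 50.3 kcal/mol in electronic energy above the separated molecules at ωB97M-V/def2-TZVP//B3LYP-D3(BJ)/def2-SVP in the gas phase. On the height of the climb, the blind forecast of 35.0 kcal/mol for the barrier in electronic energy above the separated molecules at ωB97M-V/def2-TZVP//B3LYP-D3(BJ)/def2-SVP in the gas phase was 15.3 kcal/mol too low.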